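In `c1csc([CH:5]=[CH2:6])c1.N#Cc1cccc([C:10](=[O:1])[O:3][OH:2])c1>>c1csc([C@@H:5]2[CH2:6][O:2]2)c1.N#Cc1cccc([C:10]([OH:1])=[O:3])c1`, C5 of the vinyl group carries one hydrogen and a thiophene ring, joined at the ring carbon next to sulfur; C6 is the methylene end; and the peroxy oxygen O2 carries H2 and is bonded to O3, which is in turn bonded to the carbonyl carbon C10.

The step drawn here, read from left to right, is an epoxidation of an alkene by a peracid (the Prilezhaev reaction).

The left side holds two molecules. The alkene, `[CH2:6]=[CH:5]c1cccs1`, is a vinylthiophene: a five-membered ring of four carbons and one sulfur, bearing the vinyl group. The peracid, `N#Cc1cccc([C:10](=[O:1])[O:3][OH:2])c1`, has a benzene ring with the peroxy acid group on one carbon and a cyano group meta to it; O1 is doubly bonded to C10, and a chain runs from C10 through O3 and O2 to H2. The right side also holds two molecules. The epoxide, `c1csc([C@@H:5]2[CH2:6][O:2]2)c1`, has a three-membered ring of C5, C6 and O2, with the thiophene ring on C5, and C5 is drawn with one defined configuration. The other product, `N#Cc1cccc([C:10](=[O:3])[OH:1])c1`, is the corresponding cyanobenzoic acid. Three bonds are new on the product side: C6-O2, C5-O2 and H2-O1. Two are gone: O2-H2 and O2-O3. C6-C5 drops to a single bond. C10-O1 drops to a single bond and O3-C10 rises to a double bond, which exchanges the roles of the two oxygens on C10: O1 is the hydroxyl oxygen of the acid and O3 its carbonyl oxygen.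

Only the level of the energy changes: the geometries are those of B3LYP-D3(BJ)/def2-SVP; the comparison is of electronic energies in the gas phase; reaction energies are differences between the separate, relaxed molecules of the two sides. For this step the calculation gives a reaction energy of -45.3 kcal/mol at B3LYP-D3(BJ)/def2-SVP and of -42.9 kcal/mol at B3LYP-D3(BJ)/def2-TZVP: a shift of +2.4 kcal/mol. Within the class, over 503 counted steps, the median shift is +2.8 kcal/mol, with eight of ten between +2.3 kcal/mol and +3.4 kcal/mol; this step is among those counted and lies inside that span. For a further step in this class, its reaction energy at B3LYP-D3(BJ)/def2-SVP plus 2.8 kcal/mol stands for the one at B3LYP-D3(BJ)/def2-TZVP, give or take 0.6 kcal/mol (how far the span above reaches from its median); it is the shift's spread that the margin measures: how near either level comes to the true value is another matter. Applied to this step, the rule turns -45.3 kcal/mol into -42.5 kcal/mol (plus 2.8 kcal/mol), where B3LYP-D3(BJ)/def2-TZVP gives -42.9 kcal/mol; 0.4 kcal/mol apart, inside the margin.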